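What is joined to what in this step, and how far can I carry its numbers to a further step of the same class?

Start with the atoms that react. In the pyrone `O=c1o[cH:3][cH:1][cH:2][cH:9]1`, C3 carries one hydrogen and is bonded to the ring oxygen, while C9 carries one hydrogen and is bonded to the carbonyl carbon; C1 and C2 lie between them. In the alkene `C[C:7](CO)=[CH2:4]`, C7 bears a methyl group and a hydroxymethyl group, and C4, at the other end of the double bond, carries two hydrogens. The step as drawn is `O=c1o[cH:3][cH:1][cH:2][cH:9]1.C[C:7](CO)=[CH2:4]>>C[C@@:7]1(CO)[C@@H:9]2C(=O)O[C@@H:3]([CH:1]=[CH:2]2)[CH2:4]1`.

The step drawn here, read from left to right, is a Diels-Alder reaction of a 2-pyrone with an alkene.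

The product is a bicyclic lactone in which three bridges of two atoms each link C3 and C9: C1 and C2, the ring oxygen and the carbonyl carbon, and C4 and C7. Two bonds form, C9-C7 and C3-C4. No bond breaks. C7-C4, C1-C3 and C9-C2 each drop to a single bond, and C2-C1 rises to a double bond. C7 now has four carbon neighbours: the methyl carbon, the hydroxymethyl carbon, C4 and C9. C3, C7 and C9 are drawn as stereocentres with a defined configuration.

A reaction energy is the difference between the separate, relaxed molecules of the two sides; electronic energies in the gas phase are used throughout; the geometries come from B3LYP-D3(BJ)/def2-SVP and stay the same at both levels. This step's reaction energy reads -17.0 kcal/mol at B3LYP/def2-SVP and -27.8 kcal/mol at B3LYP-D3(BJ)/def2-SVP; the shift is -10.8 kcal/mol. For this class (317 counted steps), shifts run from -12.2 kcal/mol to -8.8 kcal/mol in eight cases of ten, with a median of -10.4 kcal/mol; this step, one of those counted, lies inside that span. For a further step of this class, the reaction energy at B3LYP-D3(BJ)/def2-SVP is estimated as the one at B3LYP/def2-SVP less 10.4 kcal/mol, with a margin of 1.8 kcal/mol, that span's farthest reach from its median; such a margin covers the move from one level to the other and says nothing of the error left at the second. Worked on this step, -17.0 kcal/mol less 10.4 kcal/mol makes -27.4 kcal/mol, against -27.8 kcal/mol at B3LYP-D3(BJ)/def2-SVP; the difference, 0.4 kcal/mol, is inside the margin.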